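`c12ccccc1c(C(=O)c1ccc(Br)c([c:2]1)OC[CH:9]=[CH2:7])c(CC)o2`

The bonds to account for are C9-C2 and C7-C9, both labelled in the reaction as drawn: `c12ccccc1c(C(=O)c1ccc(Br)c([c:2]1)OC[CH:9]=[CH2:7])c(CC)o2>>CCc1c(C(c2ccc(Br)c3[c:2]2[C@H:9]([CH2:7])CO3)=O)c2ccccc2o1`. In kind, the step is a five-membered ring closure by an aryl radical onto an allyl group. Reading the two sides, C9-C2 forms and C7-C9 falls to a single bond; the drawing shows no bond broken.

What sits on the reacting atoms? C2 is the radical carbon of the bromo-substituted benzene ring, and its two ring neighbours carry the ether oxygen and the ketone carbonyl. C9 is the inner alkene carbon, bonded to C7 and to the methylene group on that oxygen. C7 is the terminal methylene, and in the drawn product it bears the unpaired electron, outside the new ring.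

Several things have to be known. How long is the C7-C9 double bond in the reactant? How close are C9 and C2 at the transition state, and what has become of the double bond there? The yardstick is C7-C9 measuring 1.32 Å at the reactant end of the path. The saddle point itself has C9-C2 measuring 2.38 Å at the saddle, alongside C7-C9 measuring 1.34 Å at the saddle. And what lengths do the finished bonds have? The reference values are C9-C2 measuring 1.52 Å at the path's end and C7-C9 measuring 1.49 Å at the path's end.

What does reaching that saddle point cost? For the energies, numbers mean gas-phase electronic energy, measured from the minimum at the start of the path. A neural network potential named OrbMol v2 supplied both geometries and energies. The calculation yields a 2.7 kcal/mol barrier. Where does the step end? Its balance is a reaction energy of -35.6 kcal/mol between the path's two minima. One initial conformer lies behind the barrier. The potential imitates ωB97M-V with def2-TZVPD.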